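`C[C:4]#[N+:5][O-:6].CO/[CH:8]=[CH:1]/[N+](=O)[O-]`

Five atoms make up the ring in which the bonds change: C4, N5 and O6 from one molecule, C8 and C1 from the other. The molecule that brings three of them is acetonitrile oxide, `C[C:4]#[N+:5][O-:6]`. C4 carries a methyl group and a triple bond to N5; N5 carries a formal positive charge; O6, bonded to N5, carries a formal negative charge. The partner is `CO/[CH:8]=[CH:1]/[N+](=O)[O-]`, an alkene drawn as the E isomer. Its double bond joins C8 and C1. C8 carries one hydrogen and a methoxy group, attached through its oxygen. C1 carries one hydrogen and a nitro group, attached through its nitrogen.

As drawn, the carbon end of the oxide meets the methoxy-bearing carbon of the alkene, and the oxygen end meets the nitro-bearing carbon. In this step the new bond C4-C8 forms and the new bond O6-C1 forms, while C4-N5 drops to a double bond and C8-C1 drops to a single bond. The formal charges on N5 and O6 are gone in the product.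

That product is `CO[C@H:8]1[C:4](C)=[N:5][O:6][C@@H:1]1[N+](=O)[O-]`, an isoxazoline. Its ring has five atoms, one oxygen, one nitrogen and three carbons, and reads C4, N5, O6, C1, C8 and back to C4. The methyl group stays on C4, which is now double-bonded to N5 and single-bonded to C8. The methoxy group stays on C8, the ring carbon between C4 and C1. The nitro group stays on C1, the ring carbon between C8 and O6, so C1 bears both the ring oxygen and the nitro nitrogen. C8 and C1 each keep their hydrogen, and both are stereocentres as drawn.

This reaction's class has a card, which rests on 40 reactions of our own computing; each is, as drawn, a 1,3-dipolar cycloaddition of a nitrile oxide to an alkene, and has a path that joins its two ends; all of them pair a nitrile oxide with an (E)-1,2-disubstituted alkene, come from parent structures in which the group on the nitrile oxide's carbon and the (E) group on the beta carbon of the nitroalkene are varied, and have 10 to 12 non-hydrogen atoms in all. At ωB97M-V/def2-TZVP//B3LYP-D3(BJ)/def2-SVP in the gas phase, all energies are electronic; a barrier counts from the separated molecules. The card's barriers have a median of 12.3 kcal/mol; eight of ten lie between 8.7 kcal/mol and 15.9 kcal/mol. Tried on its own members, each left out in turn, the median of the others misses the calculated barrier by 3.2 kcal/mol on the mean; 22% of these estimates lie within two kcal/mol. For this reaction the estimate, the median of the other members, is 11.7 kcal/mol. Calculated, the barrier is 17.7 kcal/mol. Against the card's middle eight tenths this barrier lies over the span's upper end. The estimate came out 6.0 kcal/mol too low, a miss larger than the card's mean error of 3.2 kcal/mol. At the saddle point, C4-C8: between 2.09 Å and 2.25 Å in eight of ten of the card's reactions, 2.19 Å by the card's estimate, 2.02 Å in the calculation; O6-C1: between 2.24 Å and 2.38 Å in eight of ten of the card's reactions, 2.31 Å by the card's estimate, 2.28 Å in the calculation. The saddle point is early, judged by how far the bond changes have come.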